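At what point along its path does the saddle point of this step lie, and where does that place the step among others of its class?

At the reactant end of the path, the two partners stand with every bond as drawn, and the step as a whole is `C[C:1](=[O:10])[C:6](c1ncco1)=[C:8]=[O:4].[CH2:7]=[O:2]>>C[C:1]1=[C:6](c2ncco2)[C:8](=[O:4])[O:2][CH2:7][O:10]1`. As drawn, from left to right, this step is a [4+2] cycloaddition of an alpha-oxoketene with a carbonyl compound to a 1,3-dioxin-4-one.

The alpha-oxoketene is `C[C:1](=[O:10])[C:6](c1ncco1)=[C:8]=[O:4]`. Its ketene unit runs from C6 through C8 to O4, with C8 as the central carbon, double-bonded on one side to C6 and on the other to O4. C8 bears no further group. C6 carries two substituents: the oxazole ring, attached through the ring carbon that lies between the ring nitrogen and the ring oxygen, and the acetyl group, whose carbonyl carbon is C1. C1 bears a methyl group and is double-bonded to O10. The atoms O10, C1, C6 and C8 make a chain of four, with O10 at one end and C8 at the other. The carbonyl compound is formaldehyde, `[CH2:7]=[O:2]`: C7 is double-bonded to O2, and its remaining two bonds go to hydrogen.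

The two ends of that chain are the atoms that meet formaldehyde. O10-C7 forms between the acetyl oxygen and the formaldehyde carbon, and C8-O2 forms between the central ketene carbon and the formaldehyde oxygen. Those are the two new bonds, and as drawn none breaks outright. The bonds of the chain and of formaldehyde shift with them: C1-C6 rises to a double bond, O10-C1 drops to a single bond, C6-C8 drops to a single bond, and C7-O2 drops to a single bond. O4 stays on C8 as a carbonyl oxygen.

The product is `C[C:1]1=[C:6](c2ncco2)[C:8](=[O:4])[O:2][CH2:7][O:10]1`. Its six-membered ring runs C1, C6, C8, O2, C7, O10 and back to C1. In that ring C1 still bears the methyl group, C6 still bears the oxazole ring, and the two are joined by the double bond C1-C6. C8 stands between C6 and O2 as the ring's carbonyl carbon, and C7 is a methylene carbon between O2 and O10. The oxazole ring is drawn alike on both sides, with its attachment at C6 unchanged.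

A bond's progress is the share made of its change in Wiberg bond order from end to end of the path; the energies, electronic, in the gas phase, at B3LYP-D3(BJ)/def2-SVP, count from the complex of the two partners. 7.3 kcal/mol is the barrier, -30.3 kcal/mol the reaction energy. The saddle point has O10-C7 at 2.14 Å (bond order 0.19) and C8-O2 at 2.11 Å (bond order 0.20). There the two forming bonds have come 19% of their way on the mean; in its class, 179 steps computed alike, the median is 23% and eight of ten lie between 17% and 31%: this step lies inside that span. Of these steps the half with a reaction energy of -23.6 kcal/mol or under has its saddle points at a median of 21%, the other half at 26%: in this class the bonds have come less far at the saddle points of the more downhill steps; this step is of the more downhill half. Three classes, computed alike and ordered by their median reaction energies, each with that median and, behind it, the median of how far the bonds have come at its saddle points: a 1,3-dipolar cycloaddition of a nitrile oxide to a thiocarbonyl group, 72 steps: -35.0 kcal/mol, 23%; this step's class, 179 steps: -23.6 kcal/mol, 23%; a [2+2] cycloreversion of a 4-alkylidene beta-lactone to two ketenes, 54 steps: +24.5 kcal/mol, 57%. A next step of this step's class has 8 points to allow for around the class's median: eight of ten or more of its steps keep within that; less far the more downhill that next step is. At the more reliable ωB97M-V/def2-TZVP the median reaction energy for the 1,3-dipolar cycloaddition of a nitrile oxide to a thiocarbonyl group would be about -45 kcal/mol in place of -35.0 kcal/mol.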